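The groups on and next to the reacting atoms can be read from the drawing: `C/[N+:4]([CH2-:9])=[CH:8]/[C:7](C)=[O:5].c1cncc([C:3]#[CH:2])c1>>C[N:4]1[CH2:9][C:3](c2cccnc2)=[CH:2][C@H:8]1[C:7](C)=[O:5]`. The step drawn here, read from left to right, is a 1,3-dipolar cycloaddition of an azomethine ylide to an alkyne. In the ylide `[CH2-:9]/[N+:4](C)=[CH:8]\[C:7](C)=[O:5]`, C8 bears one hydrogen and an acetyl group, whose carbonyl carbon is C7 and whose oxygen is O5. C9 is a methylene end and carries the formal negative charge. N4 stands between these two carbons, bears a methyl group and the formal positive charge, and is drawn with a double bond to C8. The alkyne `[CH:2]#[C:3]c1cccnc1` is terminal: C2 bears one hydrogen, and C3 bears a pyridine ring, attached through a ring carbon meta to the ring nitrogen. Two bonds form. C8-C2 joins the acetyl-bearing carbon of the ylide to the hydrogen-bearing end of the alkyne, and C9-C3 joins the methylene end to the alkyne carbon that bears the pyridine ring. C2-C3 drops from a triple to a double bond. The product `C[C:7](=[O:5])[C@@H:8]1[CH:2]=[C:3](c2cccnc2)[CH2:9][N:4]1C` has a new five-membered ring made of N4, C9, C3, C2 and C8, with its one double bond between C2 and C3. The carbon-nitrogen double bond and both formal charges of the ylide are gone, and N4 is a neutral amine nitrogen. C8 is now a stereocentre, drawn as one configuration, and bears hydrogen, the acetyl group, N4 and C2. Barriers from the separated molecules, in electronic energy, in the gas phase, on geometries optimised at B3LYP-D3(BJ)/def2-SVP. -9.0 kcal/mol: by so much this step's barrier moves from B3LYP/def2-SVP, 11.3 kcal/mol, to B3LYP-D3(BJ)/def2-SVP, 2.3 kcal/mol. The 49 steps of its class computed alike show -7.8 kcal/mol in the median for that change, eight of ten between -9.4 kcal/mol and -6.9 kcal/mol: this step lies inside that span. What to allow for on a next step of this class computed alike: 1.6 kcal/mol around the barrier at B3LYP/def2-SVP with the class's median added, as in eight of ten or more of these steps. This step itself: 11.3 kcal/mol at B3LYP/def2-SVP against 2.3 kcal/mol at B3LYP-D3(BJ)/def2-SVP, 9.0 kcal/mol apart; with the median added 3.5 kcal/mol, 1.2 kcal/mol apart: within the allowance. This step does not belong to the 49 steps counted.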